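Bonds first, and here is today's step, a nickel alkyl complex turning into a nickel hydride holding an alkene: `[Ni:5](<-[P:1](C(C)(C)C)(C(C)(C)C)C(C)(C)C)([Cl:4])[CH2:3][CH2:6]c1ccccc1-c1occ(n1)-c1ccccc1>>[NiH:5]<-1(<-[CH:6](c2c(cccc2)-c2occ(-c3ccccc3)n2)=[CH2:3]1)(<-[P:1](C(C)(C)C)(C(C)(C)C)C(C)(C)C)[Cl:4]`. As drawn, Ni5-H6 forms, and C6-H6 breaks; C6 joins Ni5 as part of the bound alkene. The step is the loss of a beta hydrogen from a nickel alkyl to the metal. Arrows in the drawing mark ligand atoms that lend electrons to the metal, and arrows from neighbouring carbons stand together for one side-on hold. The neural network potential OrbMol v2 provided the coordinates and energies. Now for what sits on the metal. In the starting complex Ni5 bears tri-tert-butylphosphine and chloride. Ni5 also carries C3, a methylene carbon bonded to C6, and C6 holds H6 and a benzene ring. Though it is not drawn, at the start H6 and C6 are already held by Ni5, an agostic contact. The neighbouring carbon of that benzene ring bears an oxazole ring, and the oxazole carries a phenyl group of its own.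

The forecaster had the drawing, the kind of step, the method and a note on the starting form, and no number. The forecaster read the start as already primed, with three firm ligands on nickel and the agostic C6-H6 bond filling the fourth site, which made the step look like a slide of H6 from C6 onto Ni5 while C3 and C6 grew into a side-on alkene. The very bulky phosphine seemed to favour this low-coordinate arrangement and to leave room only for a compact hydride and alkene. With C3 opposite P1, the forecaster mistakenly reasoned that the strongly donating alkyl end kept its preferred place (an alkyl usually prefers to lie opposite a weak donor, not a phosphine), and it judged the weak chloride donor opposite the forming hydride helpful to the new nickel-hydrogen bond. The benzylic C6 promised some help from the aryl ring as alkene character developed, although the oxazolyl aryl group added crowding near the metal and might twist out of full conjugation, and the forecaster assumed that its nitrogen stayed off nickel. Breaking a carbon-hydrogen bond and a strong nickel-alkyl interaction seemed only partly repaid by the hydride and alkene bonds, and with the agostic stabilisation lost as well, the product was judged mildly uphill. The saddle was pictured as late-ish and near the product in energy, with a small reverse barrier, and the short nickel-hydrogen bonds of a first-row metal suggested an agostic contact already substantially contracted there.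

On to the calculation, geometry first. In the starting form C6-H6 stands at 1.22 Å. In the starting form Ni5-C6 measures 2.13 Å. In the starting form the angle C6-H6-Ni5 measures 96°. Next comes the bond being made. Ni5-H6 passes from 1.63 Å through 1.43 Å at the top of the barrier to 1.42 Å. The guess for Ni5-H6 in the transition structure, 1.45 Å, lay 0.02 Å too long. The saddle-point length of C6-H6 is left out, as the method fixes it less well. Now the carbon frame and the other ligands. Ni5-C3 moves from 1.88 Å in the starting form to 2.02 Å at the top of the barrier. C3-C6 measures 1.39 Å at the top of the barrier, against 1.47 Å in the starting form and 1.36 Å in the final form. Ni5-P1 comes to 2.25 Å at the top of the barrier, against 2.33 Å in the starting form and 2.19 Å in the final form. Ni5-Cl4 goes from 2.18 Å in the starting form to 2.23 Å at the top of the barrier and to 2.25 Å in the final form. At the start C3 stands across Ni5 from P1, at the end the former H6 from Cl4; forms with the ligands rearranged were not computed.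

Energies next. OrbMol v2 aims to copy ωB97M-V/def2-TZVPD, and a small network trained at that level on similar steps corrected the electronic energies. All three points were computed with paired spins, as a singlet. Counting starts at the starting minimum, with gas-phase electronic energy. The calculation gives a climb of 2.9 kcal/mol to the saddle point. One initial conformer underlies the barrier. The guess for the barrier, 6.5 kcal/mol, turned out 3.6 kcal/mol too high. Counted from the start, the final form is 1.7 kcal/mol higher. The guess of 3.5 kcal/mol for the end minus the start turned out 1.8 kcal/mol too high. Two notes to keep beside these numbers. In one direction, forward or back, the barrier lies near the error of the method. The electronic energies contain no zero-point energy, while a hydrogen moves in this step. Counting zero-point energy, less than one kcal/mol is left of the reverse barrier. This is one step of the cycle, from a complex treated as already formed.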